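`COC(=O)[N-:4][N+:7](C)=[CH2:3].Br[C:2]#[CH:9]`

Notes to self, one-group comparison. Same in both reactions: the partner `[CH:9]#[C:2]Br`, with bromine on C2 and hydrogen on C9, and the reacting chain C3, N7, N4 of the other molecule. C3 is a methylene end double-bonded to N7. N7 carries a methyl group and the formal plus charge. N4 carries the formal minus charge and a carbonyl group. The same bonds change in both: C3-C9 and N4-C2 form, C3-N7 drops to a single bond, and C9-C2 drops from a triple to a double bond. Each product has a five-membered ring, `COC(=O)[N:4]1[C:2](Br)=[CH:9][CH2:3][N:7]1C` for the methoxy member and `CCC(=O)N1C(Br)=CCN1C` for the ethyl member.

What differs is the group on the carbonyl carbon. The methoxy member starts from `[CH2:3]=[N+:7](C)[N-:4]C(=O)OC`, where that carbon bears an oxygen with a methyl group on it. The ethyl member starts from `[CH2:3]=[N+:7](C)[N-:4]C(=O)CC`, where that carbon bears an ethyl chain. The carbonyl carbon is bonded to N4, and N4 gains a bond in the step. The varied group hangs on that carbonyl carbon, one atom out from N4, outside the ring that closes.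

Open questions: what does this swap do to the barrier, what does each saddle point look like, and where does each step end?

Energies now: what follows is electronic energy at ωB97M-V/def2-TZVP on geometries from B3LYP-D3(BJ)/def2-SVP in the gas phase wherever nothing else is named, with each barrier counted from the separated molecules. From the methoxy member to the ethyl member the barrier in electronic energy above the separated molecules at ωB97M-V/def2-TZVP//B3LYP-D3(BJ)/def2-SVP in the gas phase goes up by 1.4 kcal/mol, from 9.5 kcal/mol to 10.9 kcal/mol.

On to the saddle points, with one note on terms: by bond order is meant the Wiberg bond order in the IAO basis, at B3LYP-D3(BJ)/def2-SVP. The varied group is attached through the carbonyl carbon to N4. The bond to ask about is N4-C2, then C3-C9 at the other end of the forming ring. How long is each in the two members, and what share of its change in bond order has each made? The two members are about the same in the C3-C9 distance, the N4-C2 distance, the share of its change in bond order that C3-C9 has made and the share of its change in bond order that N4-C2 has made, all at the transition state.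

And the place of the saddle point along the path? The transition state is early in both members.

Next, the end of the step, with both rings closed. For the two products, the reaction energy in electronic energy between the separate, relaxed molecules of the two sides at ωB97M-V/def2-TZVP//B3LYP-D3(BJ)/def2-SVP in the gas phase for the methoxy member, -64.1 kcal/mol, and that for the ethyl member, -64.9 kcal/mol, are about the same.

Back to the two barriers for a final look: the barrier in electronic energy above the separated molecules at B3LYP-D3(BJ)/def2-SVP in the gas phase for the ethyl member, 6.5 kcal/mol, is higher than that for the methoxy member, 5.1 kcal/mol.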